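`C[N:1]1[C:9](=[O:4])[C:2](=[O:10])[CH:6]=[C:8]1c1cccc(F)c1`

The reactant is a five-membered ring with two adjacent carbonyl groups. C9 carries O4 and stands between N1 and C2, while C2 carries O10. N1 bears a methyl group, C8 bears a fluorophenyl ring, and C6 bears one hydrogen and is doubly bonded to C8. The reaction as drawn is `C[N:1]1[C:9](=[O:4])[C:2](=[O:10])[CH:6]=[C:8]1c1cccc(F)c1>>C/[N:1]=[C:8](\c1cccc(F)c1)[CH:6]=[C:2]=[O:10].[C-:9]#[O+:4]`.

As drawn, from left to right, this step is a loss of carbon monoxide from a pyrrole-2,3-dione to an imidoylketene.

Two bonds break, N1-C9 and C9-C2, and C9 leaves with O4 as carbon monoxide. As drawn, N1-C8 rises to a double bond, C6-C8 drops to a single bond, C2-C6 rises to a double bond and C9-O4 rises to a triple bond. C2 ends as the central carbon of the ketene, joined to C6 and O10.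

The forecaster reasoned that C9-C2 was the weakest bond in the ring. The forecaster judged N1-C9 to be strengthened by donation from the nitrogen lone pair. C9-C2 should therefore lengthen first, and N1-C9 should give way afterwards. The forecaster thought that the nitrogen lone pair would then swing into N1-C8. The forecaster reasoned that the gain in conjugation and the release of carbon monoxide would only partly repay the ring bond lost. The transition state should lie midway along the reorganisation. Since the two bonds should break in sequence, the path should run in two stages.

The level is B3LYP-D3(BJ)/def2-SVP in the gas phase and the energies are given in electronic energy, unless something else is named; a barrier is counted from the minimum at the reactant end of the path. The bond orders are of Wiberg's kind, in the IAO basis. The bonds to watch are N1-C9 and C9-C2: at 2% of the stretch of the path in which the bonds change the electronic energy at B3LYP-D3(BJ)/def2-SVP in the gas phase is 8.8 kcal/mol above the minimum at the reactant end of the path, with N1-C9 at 1.42 Å (bond order 1.07), C9-C2 at 1.72 Å (0.78).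

Where does the transition state lie? The transition state comes at 57% of the stretch of the path in which the bonds change. The blind forecast that the transition state would be central does not hold: the two breaking bonds have made 73% of their change in bond order at the transition state, on average: by that measure (under 40% early, over 60% late) it is late; where it lies on the way, in per cent of the stretch, is another measure.

Do the two bonds change together or one after the other? N1-C9 is half changed at 38% of the stretch of the path in which the bonds change, and C9-C2 is half changed at 41% of that stretch. The blind forecast that C9-C2 would change before N1-C9 along the path stays open: the calculation does not settle it. On the profile as a whole, the forecast that the path would run in two stages does not hold: the path has a single stage.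

Return to C9 and its two ring bonds: at 75% of the stretch of the path in which the bonds change the electronic energy at B3LYP-D3(BJ)/def2-SVP in the gas phase is 43.8 kcal/mol above the minimum at the reactant end of the path, with N1-C9 at 2.27 Å (bond order 0.20), C9-C2 at 2.54 Å (0.09). The point at 75% of that stretch is not the path's end: its energy stands 6.0 kcal/mol above the minimum at the product end of the path. The step carries a reaction energy of 37.8 kcal/mol in electronic energy between the minima at the two ends of the path at B3LYP-D3(BJ)/def2-SVP in the gas phase.

How high is the barrier? The calculation gives a 43.1 kcal/mol barrier in electronic energy above the minimum at the reactant end of the path at ωB97M-V/def2-TZVP//B3LYP-D3(BJ)/def2-SVP in the gas phase. Beside it stands a 45.1 kcal/mol barrier in electronic energy above the minimum at the reactant end of the path at B3LYP-D3(BJ)/def2-SVP in the gas phase. The blind forecast of 32.0 kcal/mol for the barrier in electronic energy above the minimum at the reactant end of the path at B3LYP-D3(BJ)/def2-SVP in the gas phase lies 13.1 kcal/mol under the calculated value. With the geometries unchanged, a better level, ωB97M-V/def2-TZVP, gives this step a reaction energy of +28.7 kcal/mol.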